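The reactant `O=[C:8]1[N:4](O)[CH2:2][CH2:6]1` is a ring of four atoms. The carbonyl carbon C8 carries an oxygen outside the ring and is joined to the nitrogen N4 on one side and to the methylene carbon C6 on the other. N4 bears a hydroxyl group and is joined to the second methylene carbon, C2, which closes the ring back to C6. The products are `O[N:4]=[CH2:2]` and `O=[C:8]=[CH2:6]`. To reach them the ring has to be cut across two opposite sides: C2-C6 breaks and N4-C8 breaks. In the drawn products C2-N4 rises to a double bond, and C6-C8 rises to a double bond as well. The whole change is `O=[C:8]1[N:4](O)[CH2:2][CH2:6]1>>O[N:4]=[CH2:2].O=[C:8]=[CH2:6]`, and the reacting atoms form a ring of four atoms at the transition state.

From the structures alone, the forecaster reasoned that a molecule with no partner should come apart through a single saddle point, with both ring bonds stretching to unequal degrees. The forecaster argued that cutting the carbon-carbon bond would leave C2 beside the lone pair of N4, and that the charge growing on C6 could spread onto the carbonyl oxygen. Cutting the amide bond would instead put positive character on the acyl carbon, the forecaster thought, and negative charge on a nitrogen that already carries the hydroxyl group. C2-C6 was therefore expected to change before N4-C8. The forecaster judged that a fragmentation giving up two bonds and yielding a high-energy ketene should have its transition state on the product side. The barrier was expected to lie above those of ordinary polar steps. The forecaster expected no resting point on the way.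

Two conventions are needed for following the path. For the energies, barriers are counted from the minimum at the reactant end of the path; unless something else is named they are given in electronic energy, in the gas phase, at B3LYP-D3(BJ)/def2-SVP. For the bonds, the bond orders are of Wiberg's kind, in the IAO basis.

The place to look on the way up is the pair of ring bonds that must go: 25% into the stretch of the path in which the bonds change, the electronic energy at B3LYP-D3(BJ)/def2-SVP in the gas phase stands at 51.5 kcal/mol above the minimum at the reactant end of the path; C2-C6 is 2.18 Å long (bond order 0.74), N4-C8 is 1.48 Å long (0.92). At the top of the path the calculation finds a 62.2 kcal/mol barrier in electronic energy above the minimum at the reactant end of the path at B3LYP-D3(BJ)/def2-SVP in the gas phase. A single-point energy on the same geometries yields a 65.4 kcal/mol barrier in electronic energy above the minimum at the reactant end of the path at ωB97M-V/def2-TZVP//B3LYP-D3(BJ)/def2-SVP in the gas phase. On the height of the climb, the blind forecast of 55.0 kcal/mol for the barrier in electronic energy above the minimum at the reactant end of the path at B3LYP-D3(BJ)/def2-SVP in the gas phase lies 7.2 kcal/mol under the calculated value.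

Where along the bond changes does this top stand? The transition state lies at 40% of the stretch of the path in which the bonds change. The blind forecast that the transition state would be late does not hold: judged by how far the bond changes have come, the transition state is central.

How do the two breaking bonds compare in their progress? C2-C6 reaches half of its change at 35% of the stretch of the path in which the bonds change, and N4-C8 reaches half of its change at 46% of that stretch. As to the sequence, the blind forecast that C2-C6 would change before N4-C8 along the path has the numbers leaning its way: they put C2-C6 ahead, though not by enough on every measure for a firm call.

What remains is the product end, where the two fragments and the distance between them are the things to inspect: 98% into the stretch of the path in which the bonds change, the electronic energy at B3LYP-D3(BJ)/def2-SVP in the gas phase stands at 28.5 kcal/mol above the minimum at the reactant end of the path; C2-C6 is 3.19 Å long (bond order 0.00), N4-C8 is 2.24 Å long (0.14). Regarding the number of stages, the blind forecast that the path would run in one stage holds: the path has a single stage.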